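Question: how high is the barrier of the step `C/[CH:8]=[N+:3](/C)[O-:4].C/[CH:7]=[CH:9]/C1OCCO1>>C[C@@H:8]1[N:3](C)[O:4][C@H:9](C2OCCO2)[C@H:7]1C`, and what does that number depend on?

C8 carries a methyl group and is doubly bonded to N3, which bears a formal positive charge, a methyl group of its own and O4 with its formal negative charge. In the other partner, C7 carries a methyl group, while C9 carries a five-membered ring with two oxygens, attached through the carbon between those oxygens. Two bonds form: the new bond C8-C7 and the new bond O4-C9. C8-N3 and C7-C9 each drop to a single bond, and the atoms C8, N3, O4, C9 and C7 close a five-membered ring.

As drawn, from left to right, this step is a 1,3-dipolar cycloaddition of a nitrone to an alkene.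

The forecaster judged the addition nearly neutral and expected the substituted alkene to raise the barrier above that of a terminal one. The forecaster argued that trading two pi bonds for two sigma bonds in a five-membered ring should release energy, and that the substituents on three adjacent stereocentres should trim that release.

Here the level is ωB97M-V/def2-TZVP//B3LYP-D3(BJ)/def2-SVP in the gas phase, energies are told in electronic energy and a barrier is measured from the separated molecules, save where something else is named. The bare electronic energy opens the answer with a barrier of 15.5 kcal/mol above the separated molecules, in electronic energy at ωB97M-V/def2-TZVP//B3LYP-D3(BJ)/def2-SVP in the gas phase. On the height of the climb, the blind forecast of 19.0 kcal/mol for the barrier in electronic energy above the separated molecules at ωB97M-V/def2-TZVP//B3LYP-D3(BJ)/def2-SVP in the gas phase came out 3.5 kcal/mol too high.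

The kind of energy is the first choice. Zero-point energy is the vibrational energy that a molecule keeps even in its lowest vibrational state. Taking it in, the calculation has a barrier of 17.3 kcal/mol above the separated molecules, in electronic energy with zero-point energy at ωB97M-V/def2-TZVP//B3LYP-D3(BJ)/def2-SVP in the gas phase. Enthalpy gives a barrier of 16.4 kcal/mol above the separated molecules, in enthalpy at ωB97M-V/def2-TZVP//B3LYP-D3(BJ)/def2-SVP in the gas phase. Free energy then comes to a barrier of 31.0 kcal/mol above the separated molecules, in free energy (harmonic, 1 atm) at ωB97M-V/def2-TZVP//B3LYP-D3(BJ)/def2-SVP in the gas phase. The treatment of the low modes brings a barrier of 31.4 kcal/mol above the separated molecules, in free energy (low modes after Grimme, 1 atm) at ωB97M-V/def2-TZVP//B3LYP-D3(BJ)/def2-SVP in the gas phase. The standard state is the last term, and the harmonic treatment there shows a barrier of 29.1 kcal/mol above the separated molecules, in free energy (harmonic, 1 M) at ωB97M-V/def2-TZVP//B3LYP-D3(BJ)/def2-SVP in the gas phase. The low-mode treatment has a barrier of 29.5 kcal/mol above the separated molecules, in free energy (low modes after Grimme, 1 M) at ωB97M-V/def2-TZVP//B3LYP-D3(BJ)/def2-SVP in the gas phase.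

The starting point is the second choice: the separated molecules or the complex that they form. Counted from the complex of the two partners the barrier in electronic energy at B3LYP-D3(BJ)/def2-SVP in the gas phase is 9.5 kcal/mol higher than counted from the separated molecules. One caution: in a basis of this size each partner borrows the other's basis functions once the two are close, which lowers the complex and the transition state by a few kcal/mol against the separated molecules (basis-set superposition). The remaining figures return to the level of the opening convention.

The saddle point stands at a barrier of 21.9 kcal/mol above the complex of the two partners, in electronic energy at ωB97M-V/def2-TZVP//B3LYP-D3(BJ)/def2-SVP in the gas phase. In free energy the same saddle point has a barrier of 26.0 kcal/mol above the complex of the two partners, in free energy (harmonic, 1 M) at ωB97M-V/def2-TZVP//B3LYP-D3(BJ)/def2-SVP in the gas phase.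

The step leads to the ring `C[C@@H]1[C@@H](C2OCCO2)ON(C)[C@H]1C`. The path ends with a -26.0 kcal/mol reaction energy between the minima at the two ends of the path, in electronic energy at ωB97M-V/def2-TZVP//B3LYP-D3(BJ)/def2-SVP in the gas phase. The same two minima give a -19.9 kcal/mol reaction energy between the minima at the two ends of the path, in electronic energy at B3LYP-D3(BJ)/def2-SVP in the gas phase. The separated species show a -34.8 kcal/mol reaction energy between the separate, relaxed molecules of the two sides, in electronic energy at ωB97M-V/def2-TZVP//B3LYP-D3(BJ)/def2-SVP in the gas phase. The blind forecast of -27.0 kcal/mol for the reaction energy in electronic energy between the separate, relaxed molecules of the two sides at ωB97M-V/def2-TZVP//B3LYP-D3(BJ)/def2-SVP in the gas phase came out 7.8 kcal/mol too high.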